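Here is the step to keep in front of you: `CC(=O)O/[CH:3]=[CH:7]\[CH:8]=[CH:2]/[CH:9]=[CH2:6]>>CC(=O)O[C@H:3]1[CH2:6][CH:9]=[CH:2][CH:8]=[CH:7]1`. Which groups sit on the reacting atoms? Start at C3: it carries the acetoxy group through the single-bonded oxygen, and it carries one hydrogen. Next to C3 stands C7, and the chain runs on through C8, C2 and C9 to C6. Each of C7, C8, C2 and C9 holds one hydrogen and no other group, and C6 is a methylene end with two hydrogens. So the acetoxy group stands on one terminus of the chain, and the other terminus bears hydrogens alone.

Which bonds does the chain have on the left of the arrow? Read along it and you find double bonds at C7-C3, C2-C8 and C6-C9, with single bonds at C8-C7 and C9-C2 between them. Three double bonds alternate with two single bonds.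

Now look to the right of the arrow. You see a ring of six carbons. What closes it? The two termini join: C6-C3 forms. Count the carbons that lie between them along the chain: C7, C8, C2 and C9, four in all. Nothing breaks in this step. The rest of the change runs around the ring: C6-C9 drops to a single bond, C9-C2 rises to a double bond, C2-C8 drops to a single bond, C8-C7 rises to a double bond, and C7-C3 drops to a single bond. What does that leave at the old termini? C3 is now a ring carbon with four single bonds, to oxygen, hydrogen, C7 and C6, and C6 is a ring methylene between C3 and C9. The acetoxy group stays on C3 as drawn, and no hydrogen changes its carbon.

How high is the barrier to this closure? Each number in a solvent rests on single points at the gas-phase geometries, in electronic energy at B3LYP-D3(BJ)/def2-SVP, and is set against the gas phase; the barrier is counted from the minimum at the reactant end of the path; up to 0.5 kcal/mol counts as about the same. The calculation finds a barrier of 26.6 kcal/mol in the gas phase for the closure at C6-C3. For acetonitrile, the conductor-like model lowers the barrier by 0.2 kcal/mol; SMD lowers it by 0.5 kcal/mol: both count as about the same as in the gas phase. For toluene, the conductor-like model lowers the barrier by 0.1 kcal/mol; SMD lowers it by 0.4 kcal/mol: both count as about the same as in the gas phase. Between the two solvents in the conductor-like model the barrier differs by 0.1 kcal/mol, which counts as about the same. By charge is meant the IAO charge. The labelled atoms are the chain carbons C3, C7, C8, C2, C9 and C6, and the bonds that change at them are C6-C3, which forms, C9-C2 and C8-C7, which rise to double bonds, and C6-C9, C2-C8 and C7-C3, which drop to single bonds. The labelled atoms bear about as much charge, whatever its sign, at the transition state as at the reactant end of the path. Take 100 steps computed alike whose labelled atoms bear about as much charge, signs aside, at the transition state: acetonitrile in the conductor-like model lowers the barrier in 51 of them, leaves it about the same in 33 and raises it in 16; this step is among the 33 with about the same barrier; in SMD acetonitrile leaves this step's barrier about the same.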